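Two groups catch my eye on the drawing: an ester group on the six-membered ring and an isopropyl group on the alkyne. The step as drawn is `COC(=O)[c:8]1nc[cH:4][n:6][n:7]1.CC(C)[C:9]#[CH:5]>>COC(=O)[c:8]1nc[cH:4][cH:5][c:9]1C(C)C.[N:6]#[N:7]`. The ester group sits on C8, a ring carbon bonded to N7 and to the other ring nitrogen. C4 stands opposite C8 in the ring, carries a hydrogen and is bonded to N6, and N6 is bonded to N7. On the alkyne, C9 carries the isopropyl group and C5 carries a hydrogen, and these two carbons are the ends of the triple bond. Two new bonds have to form: C8-C9 and C4-C5. Two have to break: C8-N7 and N6-C4. So the carbon with the ester group ends up bonded to the carbon with the isopropyl group, and N6 and N7 leave the ring as dinitrogen. The new ring also has six atoms, with one nitrogen left in it.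

The step drawn here, read from left to right, is a Diels-Alder reaction of a triazine or pyridazine with an alkyne in which dinitrogen leaves in the same kinetic step. From the saddle point the path followed at this level leads down to the aromatic ring and dinitrogen and passes the bicyclic adduct's geometry without stopping at a minimum.

For the numbers, the level is B3LYP-D3(BJ)/def2-SVP in the gas phase and the energies are given in electronic energy, unless something else is named; a barrier is counted from the complex of the two partners, and by bond order is meant the Wiberg bond order in the IAO basis.

So where on the path does the transition state lie? The transition state comes at 16% of the stretch of the path in which the bonds change. The bonds to look at there are C4-C5, which joins the two hydrogen-bearing carbons, and C8-C9, which joins the two carbons with the groups on them. 16% of the way along the stretch of the path in which the bonds change the electronic energy at B3LYP-D3(BJ)/def2-SVP in the gas phase lies 23.5 kcal/mol above the complex of the two partners; C8-C9 measures 2.43 Å (bond order 0.25), C4-C5 measures 2.02 Å (0.43), C8-N7 measures 1.38 Å (1.24), N6-C4 measures 1.39 Å (1.22). In the calculation this saddle point has a barrier above the complex of the two partners, in electronic energy at B3LYP-D3(BJ)/def2-SVP in the gas phase that comes to 23.5 kcal/mol. Beside it stands a barrier above the complex of the two partners, in electronic energy at ωB97M-V/def2-TZVP//B3LYP-D3(BJ)/def2-SVP in the gas phase that comes to 26.9 kcal/mol.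

How far have the four bonds moved at the transition state? At the transition state the four forming and breaking bonds stand, on average, at 20% of their change in bond order; under 40% counts as early and over 60% as late, so it is early; the per cent of the stretch measures something else, the place on the way.

Do C8-N7 and N6-C4 move along with the two new bonds, or one after the other? Along the path C8-C9 changes before C8-N7, and along the path N6-C4 lags behind C4-C5. Along the path C8-N7 and N6-C4 change together. For the new bonds, C4-C5 has made half of its change by 26% of the stretch of the path in which the bonds change, and C8-C9 has made half of its change by 37% of that stretch. For the bonds that break, C8-N7 has made half of its change by 65% of that stretch, and N6-C4 has made half of its change by 66% of that stretch. The path runs in two stages through a single transition state, with no minimum between them.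

Now look again at C8-N7 and N6-C4, the bonds that tie N7 and N6 to the ring carbons. 99% of the way along the stretch of the path in which the bonds change the electronic energy at B3LYP-D3(BJ)/def2-SVP in the gas phase lies 66.6 kcal/mol below the complex of the two partners; C8-C9 measures 1.42 Å (bond order 1.28), C4-C5 measures 1.41 Å (1.37), C8-N7 measures 2.30 Å (0.08), N6-C4 measures 2.36 Å (0.08). At 99% of that stretch the path is not yet at its end: the energy there lies 30.5 kcal/mol above the minimum at the product end of the path. The calculation gives a -97.1 kcal/mol reaction energy between the minima at the two ends of the path, in electronic energy at B3LYP-D3(BJ)/def2-SVP in the gas phase.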